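`N#CC[N:4]=[N+:2]=[N-:5].C[C:7](C)=[CH2:9]>>C[C:7]1(C)[N:4](CC#N)[N:2]=[N:5][CH2:9]1`

`N#CC[N:4]=[N+:2]=[N-:5].CO[C:7](C)=[CH2:9]>>CO[C@:7]1(C)[N:4](CC#N)[N:2]=[N:5][CH2:9]1`

Read from left to right, both reactions drawn here are of one class: each is a 1,3-dipolar cycloaddition of an azide to an alkene.

One swap separates the two: the methyl member has two methyl groups on C7, and the methoxy member has one methyl group and one methoxy group there, with the oxygen bonded directly to C7. Everything else in the drawings is shared. The azide in both is cyanomethyl azide, a chain of three nitrogens, N4, N2 and N5. N2 carries the formal positive charge, N5 the formal negative one, and N4 is bonded to a methylene carbon that bears the cyano group. The alkene partner has its double bond between C7 and C9, and C9 is a bare methylene end. In both members two bonds form: N4-C7 and N5-C9. No bond is drawn as breaking outright, but N4-N2 drops to a single bond, and C7-C9 drops to a single bond. The swapped group sits directly on a reacting atom: C7 is the carbon that takes the new bond to N4. Each product is a neutral five-membered ring of N4, N2, N5, C9 and C7, with a double bond between N2 and N5 and the cyanomethyl group on N4. In the methoxy member's product, C7 carries four different groups and is drawn as a stereocentre.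

Each structure is optimised at B3LYP-D3(BJ)/def2-SVP, and the harmonic frequencies are computed on it at the same level; which barrier is the lower is said only for gaps over 1.0 kcal/mol; the zero of both barriers is the separated molecules; the barriers are given at B3LYP-D3(BJ)/def2-SVP, in the gas phase, all of them; a free energy here means 298.15 K and an ideal gas at 1 atm for every molecule; from two separated molecules a barrier in free energy also counts the free motion that is lost when the two move as one at the saddle point, which the electronic energy leaves out.

In electronic energy the calculation gives 12.2 kcal/mol for the methyl member and 10.7 kcal/mol for the methoxy member; the methoxy member's is the lower by 1.5 kcal/mol.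

In free energy, the methyl member has a barrier of 25.6 kcal/mol and the methoxy member one of 24.2 kcal/mol, a gap of 1.4 kcal/mol with the methoxy member as the lower.

The barriers move by +13.4 kcal/mol for the methyl member and by +13.5 kcal/mol for the methoxy member between electronic energy and free energy; the methoxy member's barrier less the methyl member's makes a gap of -1.5 kcal/mol before the change and of -1.4 kcal/mol after, a move of 0.1 kcal/mol.

For the 490 pairs counted in this class, which 505 reactions make up, by size, the median move is 13.8 kcal/mol for a barrier and 0.5 kcal/mol for a gap, and eight gaps of ten move by 1.0 kcal/mol or less; where the gap is called in electronic energy, in 278 pairs, the order holds in free energy in 222, turns in none and is too close to call in 56; the count takes in this pair too.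

When a further pair of the class is taken up, the gap in free energy is estimated as the gap in electronic energy, plus or minus 1.0 kcal/mol in eight cases of ten; a barrier by itself moves by 13.8 kcal/mol in the median, at least twice as far as a gap (0.5 kcal/mol); how true the harmonic treatment is lies outside these numbers.

The gap of this pair moves by 0.1 kcal/mol, which lies within the 1.0 kcal/mol that covers eight cases of ten; the order of the two holds, with the methoxy member the lower in electronic energy as in free energy.

How often such an estimate holds was counted on some computed cases of the class; for further cases it may hold less often.

The electronic barriers are better taken from ωB97M-V/def2-TZVP, which on the same geometries gives 18.9 kcal/mol for the methyl member and 18.1 kcal/mol for the methoxy member.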